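A forecaster had no number of the calculation to go on, no length and no energy. It had the level, the medium, the bonds that change and this drawing: `COC[N:2]=[N+:3]=[N-:6].Fc1ccccc1[C:8]#[CH:4]>>COC[n:2]1[n:3][n:6][cH:4][c:8]1-c1ccccc1F`.

The step drawn here, read from left to right, is a 1,3-dipolar cycloaddition of an azide to an alkyne.

Partner A is `COC[N:2]=[N+:3]=[N-:6]`, which bears N2, N3 and N6, and partner B is `[CH:4]#[C:8]c1ccccc1F`, which bears C4 and C8.

What do the structures themselves say? Two bonds form, N2-C8 and N6-C4, and they close a ring of five atoms: N2, N3, N6, C4 and C8. The methoxymethyl group stays on N2 and the fluorophenyl ring stays on C8, so the two groups end up on neighbouring ring atoms.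

What could be foreseen from this drawing alone? The forecaster thought that this step should be sluggish without a catalyst. The forecaster expected the bond to the aryl-bearing carbon C8 to be the longer and weaker one, because the group on N2 and the aryl group would come close as N2-C8 forms. N6 was thought to be the more reactive end of the azide toward C4, so the forecaster expected the bond there to be the shorter. The forecaster reasoned that both forming bonds should still be long at the saddle point and that the ring closure should be strongly exothermic, so it judged that the transition state should be early.

Where does the calculation put these atoms? The path has a single stage, and its saddle point has a single imaginary frequency of 437i cm-1. The optimised structure has N2-C8 measuring 2.23 Å at the transition state. The forecast of 2.32 Å for N2-C8 is 0.09 Å longer than the calculated value and counts as a hit.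

At the terminal nitrogen, the same structure has N6-C4 measuring 2.12 Å. The forecast of 2.20 Å for N6-C4 is 0.08 Å longer than the calculated value and counts as a hit.

Both contacts also move in the imaginary mode. Of the stretching of the two forming bonds in the imaginary mode, N2-C8 makes up 35%, and of the stretching of the two forming bonds in the imaginary mode, N6-C4 makes up 65%. For scale, the finished ring has N2-C8 measuring 1.37 Å at the product end of the path and N6-C4 measuring 1.36 Å.

How far have the forming bonds come at the saddle point? The bond orders are of Wiberg's kind, in the IAO basis and the charges are IAO charges, at B3LYP-D3(BJ)/def2-SVP. The two new contacts carry an N2-C8 bond order of 0.25 at the transition state and an N6-C4 bond order of 0.33. Inside the partners, the azide chain and the alkyne stand at an N2-N3 bond order of 1.45, an N3-N6 bond order of 2.12 and a C8-C4 bond order of 2.49. The two forming bonds have made 22% of their change in bond order on average. The blind forecast that the transition state would be early holds: the saddle point is early.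

How do the energies of the step run? Unless the sentence names something else, read every energy as electronic energy at PBE0-D3(BJ)/def2-TZVP on geometries from B3LYP-D3(BJ)/def2-SVP in the gas phase and every barrier as measured from the separated molecules. Between the two sides of the step, the calculation reports a -77.3 kcal/mol reaction energy at PBE0-D3(BJ)/def2-TZVP//B3LYP-D3(BJ)/def2-SVP in the gas phase, in electronic energy, between the separate, relaxed molecules of the two sides. Between the frontier orbitals of the partners lie a gap of 6.0 eV from the HOMO of partner A to the LUMO of partner B at B3LYP-D3(BJ)/def2-SVP and a gap of 5.8 eV from the HOMO of partner B to the LUMO of partner A at B3LYP-D3(BJ)/def2-SVP. In the split into distortion and interaction, the 19.0 kcal/mol of electronic energy to distort partner A, the 8.3 kcal/mol of electronic energy to distort partner B and the electronic interaction energy of -15.9 kcal/mol between them add up to the barrier of 11.4 kcal/mol in electronic energy above the separated molecules at B3LYP-D3(BJ)/def2-SVP in the gas phase.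

How high, then, is the barrier itself? Level after level on the same structures (the saddle point and the minima on both sides, from B3LYP-D3(BJ)/def2-SVP), the barrier in electronic energy above the separated molecules in the gas phase reads 11.4 kcal/mol at B3LYP-D3(BJ)/def2-SVP, 16.9 kcal/mol at M06-2X/6-311+G(d,p), 17.4 kcal/mol at ωB97M-V/def2-TZVP, 19.5 kcal/mol at ωB97X-D/def2-TZVP and 15.1 kcal/mol at PBE0-D3(BJ)/def2-TZVP. The blind forecast of 25.5 kcal/mol for the barrier in electronic energy above the separated molecules at PBE0-D3(BJ)/def2-TZVP//B3LYP-D3(BJ)/def2-SVP in the gas phase lies 10.4 kcal/mol over the calculated value.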